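I start with what the forecaster could see. It had the two drawn structures, the list of bonds that change, the method and the medium. It had no energy, no length, no bond order. I put myself in the same seat and look at `C[O:5][C:9](N)(N)[CH2:7][CH2:2]C>>C[O:5][CH2:7][C:9](N)(N)[CH2:2]C`.

I read the drawing. C9 carries two amino groups, the methoxy oxygen O5 and the methylene C7. C7 carries C2, the start of an ethyl group. In the product O5 sits on C7 and C2 sits on C9. The bond between C7 and C9 stays. That fixes the bookkeeping. C9-O5 breaks. C7-C2 breaks. C7-O5 forms. C9-C2 forms. The four reacting atoms make a ring of four at the saddle point. Two groups swap places across one carbon-carbon axis.

Now the forecaster's line of thought. The forecaster pictured both migrating atoms bridging the two carbons in a four-centre arrangement. It reasoned that two sigma bonds would have to be weakened at once, with no conjugation to help, so the barrier should be very high. It thought the lone pairs of the two amino groups could steady positive character at C9 as the oxygen leaves, and that the departing oxygen could spread some negative character while bridging. It reasoned that the migrating alkyl carbon would get no such help, and that C7 would offer none either. The forecaster concluded that both forming bonds should stand roughly midway between bonded and broken. It expected breaking and forming to be nearly symmetric, and it judged the two ends of the path to be of like stability, so the saddle point should sit centrally.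

I go to the geometry, one forming bond at a time. Carbon to carbon comes up now. The optimised saddle point shows a C9-C2 distance of 2.30 Å at the transition state, against a C9-C2 distance of 1.54 Å at the product end of the path. On that distance, the blind forecast of 2.20 Å for C9-C2 at the transition state is 0.10 Å shorter than the calculated value and counts as a hit.

Next the oxygen. The same structure has a C7-O5 distance of 1.94 Å, and the finished bond is a C7-O5 distance of 1.41 Å at the product end of the path. The blind forecast of 2.10 Å for C7-O5 at the transition state is 0.16 Å longer than the calculated value.

I check the breaking pair too. I find a C9-O5 distance of 2.46 Å and a C7-C2 distance of 2.12 Å. The vibration that carries the molecule across has a single imaginary frequency of 724i cm-1.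

Which bonds move in that mode? Of the stretching of the four forming and breaking bonds in the imaginary mode, C7-O5 makes up 46%. Of the stretching of the four forming and breaking bonds in the imaginary mode, C7-C2 makes up 43%.

How far has each bond come? I need a convention before I ask: charges are IAO charges and bond orders are Wiberg bond orders in the IAO basis, at B3LYP-D3(BJ)/def2-SVP. For the oxygen leaving C9, C9-O5 has made 96% of its change in bond order at the transition state. For the carbon leaving C7, C7-C2 has made 60% of its change in bond order. On the forming side, C7-O5 has made 36% of its change in bond order, and C9-C2 has made 24% of its change in bond order. By these figures breaking runs ahead of forming, so the two are less symmetric than the forecaster expected. As for the sequence, along the path C7-C2 lags behind C9-O5, and the path runs in one stage.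

What happens to the oxygen on the way? It starts with a charge of -0.44 e on O5 at the reactant end of the path and arrives at the saddle point with a charge of -0.64 e on O5 at the transition state.

I want one figure for the whole set. The four forming and breaking bonds have made 54% of their change in bond order on average. Where the saddle point lies: the blind forecast that the transition state would be central holds: the transition state is central.

Only the energy is left. I fix the terms: what follows is electronic energy at ωB97M-V/def2-TZVP on geometries from B3LYP-D3(BJ)/def2-SVP in the gas phase wherever nothing else is named, with each barrier counted from the minimum at the reactant end of the path. The two minima are separated by a 2.8 kcal/mol reaction energy in electronic energy between the minima at the two ends of the path at ωB97M-V/def2-TZVP//B3LYP-D3(BJ)/def2-SVP in the gas phase. The climb to the four-membered saddle point is a barrier in electronic energy above the minimum at the reactant end of the path at ωB97M-V/def2-TZVP//B3LYP-D3(BJ)/def2-SVP in the gas phase that comes to 91.2 kcal/mol. Against that number, the blind forecast of 62.0 kcal/mol for the barrier in electronic energy above the minimum at the reactant end of the path at ωB97M-V/def2-TZVP//B3LYP-D3(BJ)/def2-SVP in the gas phase lies 29.2 kcal/mol under the calculated value.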